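How high is the barrier of the cycloaddition between a nitrile oxide and a fluoroacrylate ester, and how far does it differ from one surrounding to another? The nitrile oxide `CC[C:5]#[N+:4][O-:7]` carries an ethyl group on C5, and C5 is joined by a triple bond to N4, which bears a formal plus charge; N4 is joined by a single bond to O7, which bears a formal minus charge. The other reactant, `COC(=O)[C:2](F)=[CH2:3]`, carries a fluorine atom and a methyl ester group on C2, and C2 is joined by a double bond to C3, a bare methylene end. Each reactant thus offers two ends: C5 and O7 at the ends of a three-atom chain, C2 and C3 at the ends of a double bond. No hydrogen moves and no atom leaves; the step joins two molecules into one.

The product as drawn is `CC[C:5]1=[N:4][O:7][CH2:3][C@@:2]1(F)C(=O)OC`. It holds a five-membered ring of C5, N4, O7, C3 and C2. C5-C2 forms and O7-C3 forms, so the two ends of one reactant close onto the two ends of the other. The orientation can be read off the drawing: the fluorinated carbon C2 ends up bonded to C5, and the methylene carbon C3 ends up bonded to O7. C2 then holds four different groups, namely fluorine, the ester group, C3 and C5, and it is a stereocentre drawn with one configuration. C5 keeps its ethyl group and stands in a double bond to N4. N4 and O7 keep their single bond as drawn, and the formal charges are gone. At the transition state the reacting atoms form a ring of five atoms.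

Each number in a solvent rests on single points at the gas-phase geometries, in electronic energy at B3LYP-D3(BJ)/def2-SVP, and is set against the gas phase; the barrier is counted from the complex of the two partners; up to 0.5 kcal/mol counts as about the same. For this step the calculation finds a barrier of 16.3 kcal/mol in the gas phase. Acetonitrile raises the barrier by 0.7 kcal/mol in the conductor-like model and raises it by 0.7 kcal/mol in SMD. Toluene raises the barrier by 0.3 kcal/mol in the conductor-like model and raises it by 0.8 kcal/mol in SMD: the first counts as about the same as in the gas phase. Acetonitrile and toluene leave the barrier about where the other does, 0.4 kcal/mol apart, both in the conductor-like model. By charge is meant the IAO charge. The labelled atoms are C5, N4 and O7 of the nitrile oxide and C2 and C3 of the fluoroacrylate: C5-C2 and O7-C3 are the new bonds, C5-N4 goes from triple to double as drawn, C2-C3 drops to a single bond, and N4-O7 is drawn single on both sides. At the transition state the labelled atoms bear 0.26 e less charge, signs aside, than at the reactant end of the path. In every 100 steps computed alike whose labelled atoms bear over 0.10 e less charge, signs aside, at the transition state, acetonitrile in the conductor-like model lowers the barrier in 31, raises it in 33 and leaves it about the same in 36: this step belongs to the 33 with the higher barrier; in SMD acetonitrile raises this step's barrier.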